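The reactant `C=[C:2]([O:4]C)/[C:1](N)=[CH:5]\N` is a chain of four carbons with two double bonds as drawn. C2 carries the methoxy group through O4 and is doubly bonded to a terminal methylene. Its neighbour C1 carries an amino group and is doubly bonded to C5, which has one hydrogen and a second amino group. With the labels in place the step is `C=[C:2]([O:4]C)/[C:1](N)=[CH:5]\N>>C=[C:2]=[C:1](N)[C@@H:5](N)[O:4]C`.

What must happen can be read from the two drawings. C2-O4 breaks and C5-O4 forms, so the methoxy group moves from one end of the C2, C1, C5 unit to the other. C1-C5 drops to a single bond and C2-C1 rises to a double bond. The product `C=[C:2]=[C:1](N)[C@@H:5](N)[O:4]C` then has two double bonds meeting at C2, and C5 holds a hydrogen, an amino group and the methoxy group. The reacting atoms C2, C1, C5 and O4 form a ring of four atoms at the transition state.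

What would one expect from the structures alone? The forecaster reasoned that a smooth shift of the methoxy group across three carbons should be unfavourable, so the oxygen would pull away from C2 with charge separation. It thought that the amino groups on C1 and C5 would support the positive charge left on the carbon unit (probably a mistake for the group on C1, the middle carbon, since only the one on C5 can share that charge by resonance), and that this support should bring the barrier down. The forecaster argued that separating charge with no surrounding medium should still be costly, and that the product should lie above the reactant. It reasoned that C2-O4 would have to loosen before C5 could capture the oxygen, so the breaking would come before the forming. The forecaster concluded that the transition state would be late, and that the path would run in two stages through its one transition state: loosening at C2, then recombination at C5.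

Two conventions are needed for following the path. For the energies, the level is B3LYP-D3(BJ)/def2-SVP in the gas phase and the energies are given in electronic energy, unless something else is named; a barrier is counted from the minimum at the reactant end of the path. For the bonds, by bond order is meant the Wiberg bond order in the IAO basis, by charge the IAO charge.

Where does the top of the path lie, and where does O4 stand between its two carbons there? In the calculation, at 43% of the stretch of the path in which the bonds change the electronic energy at B3LYP-D3(BJ)/def2-SVP in the gas phase is 72.5 kcal/mol above the minimum at the reactant end of the path, with C5-O4 at 1.94 Å (bond order 0.41), C2-O4 at 1.81 Å (0.48). On the position of this point: the blind forecast that the transition state would be late does not hold: judged by how far the bond changes have come, the transition state is central.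

How high is the climb? The path's own level gives a 72.5 kcal/mol barrier in electronic energy above the minimum at the reactant end of the path at B3LYP-D3(BJ)/def2-SVP in the gas phase. A single-point energy on the same geometry yields a 73.5 kcal/mol barrier in electronic energy above the minimum at the reactant end of the path at ωB97M-V/def2-TZVP//B3LYP-D3(BJ)/def2-SVP in the gas phase. Set against that height, the blind forecast of 35.0 kcal/mol for the barrier in electronic energy above the minimum at the reactant end of the path at B3LYP-D3(BJ)/def2-SVP in the gas phase was 37.5 kcal/mol too low.

Do the two carbon-oxygen bonds change one after the other? The blind forecast that C2-O4 would change before C5-O4 along the path has the numbers leaning in its favour: the bond orders at the transition state put the breaking of C2-O4 slightly ahead, though the lead is not wide enough on every measure for a firm call.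

Is there any division of the path into parts? As to its shape, the forecast that the path would run in two stages does not hold: the path runs in one stage.

What remains is the product end, where the thing to look at is how O4 sits on C5 and what is left of its link to C2. There the computed path shows that at 100% of the stretch of the path in which the bonds change the electronic energy at B3LYP-D3(BJ)/def2-SVP in the gas phase is 32.0 kcal/mol above the minimum at the reactant end of the path, with C5-O4 at 1.48 Å (bond order 0.87), C2-O4 at 2.33 Å (0.03).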